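In `C[C:7]#[N+:3][N-:9][CH:4]=[C:2](C)[CH3:10]>>C/[CH:7]=[N:3]/[N:9]=[CH:4]\[C:2](C)=[CH2:10]`, H10-C7 has to be made and H10-C10 has to be broken. As drawn, from left to right, this step is a [1,6] shift of hydrogen from a methyl group, cis to the dipole on the far carbon of the vinyl group, to the nitrile carbon of an N-vinyl nitrile imine, giving an azine. This shift is one of two rival steps of this nitrile imine, and this calculation does not show it to beat the other, ring closure to a 4H-pyrazole.

What sits at the reacting atoms? C7, the nitrile carbon, bears a methyl group and a triple bond to N3, which has the formal positive charge. N9 has the formal negative charge and is joined to C4, which bears one hydrogen and a double bond to C2. C2 bears two methyl groups, and C10, the one that holds H10, is one of them.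

Which other bonds differ as drawn? C10-C2 rises to a double bond, and C4-N9 rises to a double bond. C2-C4 drops to a single bond. N3-C7, triple in the reactant, is double in the product.

What is new at the ends of the azine? C7 bears the former H10 beside its methyl group, and C10 is a methylene end.

Gas phase, electronic energies, barriers from the reactant at its lowest located minimum; the geometries come from B3LYP-D3(BJ)/def2-SVP. At B3LYP-D3(BJ)/def2-SVP this step's barrier is 25.9 kcal/mol, at ωB97M-V/def2-TZVP 27.3 kcal/mol: a move by +1.4 kcal/mol. Computed alike, 99 steps of its class show a median move of +1.3 kcal/mol; eight of ten are found in the span from -0.2 kcal/mol to +2.3 kcal/mol: this step lies inside that span. The class moves by +1.3 kcal/mol in the median, by less than its allowance; on a single step the median may help or not; for a next step computed alike expect the barrier at ωB97M-V/def2-TZVP within 1.5 kcal/mol of its barrier at B3LYP-D3(BJ)/def2-SVP plus the class's median: eight of ten or more of the steps counted came within the allowance. With nothing added this step's barriers at B3LYP-D3(BJ)/def2-SVP and at ωB97M-V/def2-TZVP lie 1.4 kcal/mol apart; adding the median gives 27.2 kcal/mol and leaves 0.1 kcal/mol: within the allowance. This step belongs to the 99 steps counted.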